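`N[C:2](O/[CH:5]=[CH:4]/O)=[O:7]`

You start with the ring of four reacting atoms at the saddle point, C2, C5, C4 and O7, in this reaction: `N[C:2](O/[CH:5]=[CH:4]/O)=[O:7]>>N[C:2]12O[CH:5]1[CH:4](O)[O:7]2`. Sorted by what happens to the bonds, this step stands with steps that start from one molecule, from a public data set, recomputed at one level, in which likewise a carbon-carbon bond forms, a carbon-oxygen bond forms, a carbon-carbon double bond becomes a single bond and a carbon-oxygen double bond becomes a single bond. Of a structure only the changing bonds, and which of them have an atom in common, decide on membership; 9 non-hydrogen atoms is the largest member's size.

What do you have in the reactant? It is a carbamate: C2 carries an amino group and the carbonyl oxygen O7, and a linking oxygen joins C2 to C5 by single bonds. C5 and C4 are the two ends of a carbon-carbon double bond, each with one hydrogen, and C4 also bears a hydroxyl group. Now set the two sides against each other: what changes? C2-C5 forms, a new bond between the carbonyl carbon and the alkene carbon that holds the linking oxygen. C4-O7 forms, a new bond between the alkene carbon with the hydroxyl group and the carbonyl oxygen. C5-C4 drops to a single bond, and C2-O7 drops to a single bond. And what is new in the product? Two rings share the C2-C5 bond: a three-membered ring closed by the linking oxygen, and a four-membered ring that holds C4 and O7. C2 now bears the amino group, the linking oxygen, O7 and C5, all by single bonds, and C4 bears O7 beside its hydroxyl group.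

B3LYP-D3(BJ)/def2-SVP, gas phase, for energies, geometries and harmonic frequencies alike; in this class one molecule passes through the saddle point, and both barriers count from the minimum at the reactant end of the path. The energy that vibrations keep at absolute zero, the zero-point energy, differs between starting point and saddle point: that difference is added to the electronic barrier. -0.7 kcal/mol: that is the correction of this step, whose barrier is 74.7 kcal/mol in electronic energy and 74.0 kcal/mol with zero-point energy. In the 107 steps counted for this class the median correction is -1.6 kcal/mol, four in five from -2.5 kcal/mol to -1.0 kcal/mol; this step's correction lies over that range. On a further step of the class take 1.6 kcal/mol off the electronic barrier and keep a margin of 0.9 kcal/mol: that held in at least four of five counted steps. 74.7 kcal/mol less 1.6 kcal/mol leaves 73.1 kcal/mol; computed: 74.0 kcal/mol; the gap, 0.9 kcal/mol, lies inside the margin; the margin is the longer of that range's two sides from the median, so a step beyond the end nearer the median can still lie inside it.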